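The bonds to make, reading `CS(=O)(=O)[N:7]=[N+:1]=[N-:8].C1CO[CH:4]=[CH:9]C1>>CS(=O)(=O)[N:7]1[N:1]=[N:8][C@@H:9]2CCCO[C@H:4]12`, are N7-C4 and N8-C9. No bond is drawn as broken outright. N7-N1 drops to a single bond. C4-C9 drops to a single bond. N7 carries the sulfonyl group, N1 stands between N7 and N8, and N8 is the end of the chain. C4 carries the ring oxygen and C9 carries a ring methylene. The six-membered ring of `[CH:9]1=[CH:4]OCCC1` stays. The new ring in the product holds N7, N1, N8, C9 and C4.

The step drawn here, read from left to right, is a 1,3-dipolar cycloaddition of an azide to an alkene.

At the saddle point the reacting atoms form a ring of five atoms. I take that saddle point and the minima on both sides as optimised at B3LYP-D3(BJ)/def2-SVP. Every other level here is a single point on those geometries. What does each of those levels do to the barrier? What does the barrier come to at each? I settle the shifts, then the barriers. Energies are given in electronic energy at B3LYP-D3(BJ)/def2-SVP in the gas phase and a barrier is counted from the separated molecules, unless something else is named.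

I change the basis set alone. With B3LYP-D3(BJ)/def2-SVP as the reference, B3LYP-D3(BJ)/6-31G(d)//B3LYP-D3(BJ)/def2-SVP gives a barrier, counted from the separated molecules, that is 1.7 kcal/mol lower, in electronic energy in the gas phase. I take the next basis set. With B3LYP-D3(BJ)/def2-SVP as the reference, B3LYP-D3(BJ)/def2-TZVP//B3LYP-D3(BJ)/def2-SVP gives a barrier, counted from the separated molecules, that is 5.6 kcal/mol higher, in electronic energy in the gas phase. Now I keep that basis set and change the functional, one at a time. With B3LYP-D3(BJ)/def2-SVP as the reference, PBE0-D3(BJ)/def2-TZVP//B3LYP-D3(BJ)/def2-SVP gives a barrier, counted from the separated molecules, that is 5.5 kcal/mol higher, in electronic energy in the gas phase. On to the next functional. With B3LYP-D3(BJ)/def2-SVP as the reference, ωB97X-D/def2-TZVP//B3LYP-D3(BJ)/def2-SVP gives a barrier, counted from the separated molecules, that is 10.6 kcal/mol higher, in electronic energy in the gas phase. One functional remains. With B3LYP-D3(BJ)/def2-SVP as the reference, M06-2X/def2-TZVP//B3LYP-D3(BJ)/def2-SVP gives a barrier, counted from the separated molecules, that is 11.7 kcal/mol higher, in electronic energy in the gas phase.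

Those are differences. Now I want the barriers themselves, in the same order. My reference is a 9.8 kcal/mol barrier in electronic energy above the separated molecules at B3LYP-D3(BJ)/def2-SVP in the gas phase. The first single point carries an 8.1 kcal/mol barrier in electronic energy above the separated molecules at B3LYP-D3(BJ)/6-31G(d)//B3LYP-D3(BJ)/def2-SVP in the gas phase. The second carries a 15.4 kcal/mol barrier in electronic energy above the separated molecules at B3LYP-D3(BJ)/def2-TZVP//B3LYP-D3(BJ)/def2-SVP in the gas phase. I write down a 15.3 kcal/mol barrier in electronic energy above the separated molecules at PBE0-D3(BJ)/def2-TZVP//B3LYP-D3(BJ)/def2-SVP in the gas phase. Beside it I put a 20.4 kcal/mol barrier in electronic energy above the separated molecules at ωB97X-D/def2-TZVP//B3LYP-D3(BJ)/def2-SVP in the gas phase. The list closes with a 21.5 kcal/mol barrier in electronic energy above the separated molecules at M06-2X/def2-TZVP//B3LYP-D3(BJ)/def2-SVP in the gas phase.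

That leaves the two ends of the step. How far apart do they lie at each level? I keep the same order. I begin with a reaction energy of -28.5 kcal/mol in electronic energy between the separate, relaxed molecules of the two sides at B3LYP-D3(BJ)/def2-SVP in the gas phase. Then comes a reaction energy of -29.7 kcal/mol in electronic energy between the separate, relaxed molecules of the two sides at B3LYP-D3(BJ)/6-31G(d)//B3LYP-D3(BJ)/def2-SVP in the gas phase. Next comes a reaction energy of -21.2 kcal/mol in electronic energy between the separate, relaxed molecules of the two sides at B3LYP-D3(BJ)/def2-TZVP//B3LYP-D3(BJ)/def2-SVP in the gas phase. I write down a reaction energy of -29.9 kcal/mol in electronic energy between the separate, relaxed molecules of the two sides at PBE0-D3(BJ)/def2-TZVP//B3LYP-D3(BJ)/def2-SVP in the gas phase. Then I have a reaction energy of -27.9 kcal/mol in electronic energy between the separate, relaxed molecules of the two sides at ωB97X-D/def2-TZVP//B3LYP-D3(BJ)/def2-SVP in the gas phase. The step ends with a reaction energy of -27.8 kcal/mol in electronic energy between the separate, relaxed molecules of the two sides at M06-2X/def2-TZVP//B3LYP-D3(BJ)/def2-SVP in the gas phase.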